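A formyl group and a silyl group sit on one methylene carbon in the reaction as drawn, `[O:2]=[CH:1][CH2:3][SiH3:6]>>[O:2]([CH:1]=[CH2:3])[SiH3:6]`. The step drawn here, read from left to right, is a 1,3-shift of a silyl group from carbon to oxygen.

What is the reactant? The reactant, `O=CC[SiH3]`, is an aldehyde that carries a silyl group on the carbon next to its carbonyl group. No atom in it bears a formal charge.

What does each reacting atom hold at the start? C1 is the carbonyl carbon: it holds one hydrogen, a double bond to O2 and a single bond to C3. O2 is bonded to C1 alone. C3 is the methylene carbon, with two hydrogens, and it links C1 to Si6. Si6 carries three hydrogens, and its fourth bond goes to C3. Silicon and oxygen share no bond in the reactant, and C3 and C1 stand between them.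

Which bonds change? At silicon, Si6-C3 breaks and a new bond, Si6-O2, forms. Along the chain of heavy atoms, C3-C1 rises to a double bond and C1-O2 drops to a single bond. The hydrogens stay where they are drawn: one on C1, two on C3, three on Si6.

What is new in the product? The product, `[CH2:3]=[CH:1][O:2][SiH3:6]`, is a silyl enol ether, and its new bonds are an oxygen-silicon bond and a carbon-carbon double bond. O2 now bears two single bonds, and C3 is a methylene end.

Counted from the reactant at its lowest located minimum; in this class one molecule passes through the saddle point; all at B3LYP-D3(BJ)/def2-SVP in the gas phase, the geometries and harmonic frequencies too. The energy that vibrations keep at absolute zero, the zero-point energy, differs between starting point and saddle point: that difference is added. 33.2 kcal/mol in electronic energy, 32.9 kcal/mol with zero-point energy: a correction of -0.3 kcal/mol. Over 135 counted reactions of the class: a median of -1.0 kcal/mol, -1.2 kcal/mol to -0.8 kcal/mol for four in five. Among these reactions a correction of -1.0 kcal/mol brought the electronic barrier to the one with zero-point energy, within a margin of 0.2 kcal/mol, in at least four cases in five. For this reaction the median correction gives 32.2 kcal/mol, the computed barrier 32.9 kcal/mol: a gap of 0.7 kcal/mol, outside the margin.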